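I start from the drawing: `[CH2:1]=[NH+:3][CH2-:6].C/[CH:5]=[CH:9]/CC#N>>C[C@@H:5]1[CH2:1][NH:3][CH2:6][C@H:9]1CC#N`. My first thought is the forecaster's: this bare dipole should react even with an unactivated alkene. The step drawn here, read from left to right, is a 1,3-dipolar cycloaddition of an azomethine ylide to an alkene. Partner A is `[CH2:1]=[NH+:3][CH2-:6]`, which bears C1, N3 and C6, and partner B is `C/[CH:5]=[CH:9]/CC#N`, which bears C5 and C9.

I read the structures before anything else. Two new bonds form, C1-C5 and C6-C9. The C1-N3 double bond drops to a single bond, and so does the C5-C9 double bond. The product ring has five atoms: C1, N3, C6, C9 and C5. A methyl group stands on C5. A cyanomethyl group stands on C9, and its cyano group sits one carbon away from the double bond.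

Now the forecast. The forecaster reasoned that the cyano group could exert only a mild inductive pull from there. It thought the alkene would stay unactivated. The forecaster argued that the two alkyl groups would add some cost. The forecaster expected a barrier above that of a bare alkene. The forecaster reasoned that the weak pull would make C9 the marginally better acceptor, which is probably mistaken, as such a pull tends to favour the far carbon, C5. On the forecaster's premise, C6-C9 should be the shorter forming bond, with C1-C5 slightly longer. The forecaster expected a low barrier and a strongly exothermic ring closure to give an early transition state. Both forming bonds should be long there.

I turn to the calculation, and I fix the convention now: unless something else is named, an energy here is an electronic energy at B3LYP-D3(BJ)/def2-TZVP on geometries from B3LYP-D3(BJ)/def2-SVP in the gas phase and a barrier is counted from the separated molecules. This step's numbers are for its endo transition state, which lies above the exo one. The two ends of the path come next. Between them lies a reaction energy that comes to -60.9 kcal/mol in electronic energy between the separate, relaxed molecules of the two sides at B3LYP-D3(BJ)/def2-TZVP//B3LYP-D3(BJ)/def2-SVP in the gas phase.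

How high is the pass? The calculation has a barrier that comes to 4.1 kcal/mol in electronic energy above the complex of the two partners at B3LYP-D3(BJ)/def2-TZVP//B3LYP-D3(BJ)/def2-SVP in the gas phase. From the separated molecules, the step has a barrier that comes to -0.3 kcal/mol in electronic energy above the separated molecules at B3LYP-D3(BJ)/def2-TZVP//B3LYP-D3(BJ)/def2-SVP in the gas phase. The blind forecast of 11.0 kcal/mol for the barrier in electronic energy above the separated molecules at B3LYP-D3(BJ)/def2-TZVP//B3LYP-D3(BJ)/def2-SVP in the gas phase was 11.3 kcal/mol too high. The separated molecules first bind to a complex that lies 4.4 kcal/mol below them; the saddle point lies above that complex and below the separated molecules: hence the minus sign.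

What does the saddle point cost each partner? I take them one at a time. Partner A pays an electronic distortion energy of partner A of 5.7 kcal/mol at B3LYP-D3(BJ)/def2-SVP in the gas phase. Partner B pays an electronic distortion energy of partner B of 6.5 kcal/mol at B3LYP-D3(BJ)/def2-SVP in the gas phase. Against these stands an electronic interaction energy of -15.2 kcal/mol between the two distorted partners at the transition state at B3LYP-D3(BJ)/def2-SVP in the gas phase.

I move to the frontier orbitals. Partner A has the HOMO of partner A at -4.3 eV at B3LYP-D3(BJ)/def2-SVP. Partner B has the HOMO of partner B at -7.2 eV at B3LYP-D3(BJ)/def2-SVP. The gap from the HOMO of partner B to the LUMO of partner A at B3LYP-D3(BJ)/def2-SVP, 7.3 eV, is larger than the gap from the HOMO of partner A to the LUMO of partner B at B3LYP-D3(BJ)/def2-SVP, 4.4 eV.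

Now the electrons at the saddle point. The bond orders are of Wiberg's kind, in the IAO basis and the charges are IAO charges, at B3LYP-D3(BJ)/def2-SVP. Partner A has given up 0.14 e of charge at the transition state, and partner B has taken up 0.14 e of charge at the transition state. I check the two ends of the dipole atom by atom. C1 shows a charge of -0.36 e on C1 at the reactant end of the path and a charge of -0.28 e on C1 at the transition state. C6 shows a charge of -0.39 e on C6 at the reactant end of the path and a charge of -0.31 e on C6 at the transition state. The alkene carbons come next. C5 shows a charge of -0.12 e on C5 at the reactant end of the path and a charge of -0.15 e on C5 at the transition state. C9 shows a charge of -0.15 e on C9 at the reactant end of the path and a charge of -0.18 e on C9 at the transition state.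

Next I look at the geometry. The optimised structure has a single imaginary frequency of 282i cm-1. In that motion, C1-C5 makes up 56% of the stretching of the two forming bonds in the imaginary mode, and C6-C9 makes up 44% of the stretching of the two forming bonds in the imaginary mode. One forming bond stands at a C1-C5 distance of 2.44 Å at the transition state. The forecast of 2.27 Å for C1-C5 was 0.17 Å too short. The other stands at a C6-C9 distance of 2.54 Å. The forecast of 2.20 Å for C6-C9 was 0.34 Å too short. Side by side, C1-C5 at the transition state, 2.44 Å, is shorter than C6-C9, 2.54 Å. The forecast that C6-C9 would be the shorter forming bond does not hold. For scale, the finished ring has a C1-C5 distance of 1.55 Å at the product end of the path and a C6-C9 distance of 1.56 Å.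

How far have the bonds come? The new ones carry a bond order of 0.25 for C1-C5 at the transition state and a bond order of 0.24 for C6-C9. The old ones carry a bond order of 1.35 for C1-N3, a bond order of 1.34 for N3-C6 and a bond order of 1.65 for C5-C9. C1-C5 has covered 24% of the way to its product bond order, and C6-C9 has covered 22% of the way to its product bond order. C1-C5 and C6-C9 are about equally far along at the transition state. The step has a synchronicity of 0.96 at the transition state. The path has a single stage. The two forming bonds have made 23% of their change in bond order on average at the transition state. On the place of the saddle point along the path, the blind forecast that the transition state would be early holds: the saddle point is early. This step's reaction energy is better taken from ωB97M-V/def2-TZVP, which on the same geometries gives -73.4 kcal/mol.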